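Exam question: trace the step `FC(F)(F)[C:2]#[N+:7][S-:1].C[C:9](C)=[N:8]CC#N>>C[C:9]1(C)[C:2](C(F)(F)F)=[N:7][S:1][N:8]1CC#N` along its path from the reactant end to the product end, and state where its transition state lies and how high its barrier stands.

Answer: two bonds form, C2-C9 and S1-N8. Beside them, C2-N7 drops to a double bond and C9-N8 drops to a single bond. In `FC(F)(F)[C:2]#[N+:7][S-:1]`, C2 carries the trifluoromethyl group and is triple-bonded to N7, which bears the formal positive charge, and S1 at the other end of the chain bears the formal negative charge. In `C[C:9](C)=[N:8]CC#N`, C9 carries two methyl groups and is double-bonded to N8, and N8 carries a methylene group with the cyano group on it. C2 and S1 are the ends of the chain through N7, and C9 and N8 are the two atoms of the double bond, so joining C2 to C9 and S1 to N8 closes a ring. The product `C[C:9]1(C)[C:2](C(F)(F)F)=[N:7][S:1][N:8]1CC#N` is drawn with a five-membered ring. There C2 keeps the trifluoromethyl group, C9 keeps both methyl groups and N8 keeps the methylene group with its cyano group, and S1 has single bonds to N7 and N8. The formal charges on N7 and S1 are gone from the drawing.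

As drawn, from left to right, this step is a 1,3-dipolar cycloaddition of a nitrile sulfide to an imine. This way round is computed here as a rival to the other one; whether partners of these two kinds take it in an experiment is not said here.

For the numbers that come now, what follows is electronic energy at B3LYP-D3(BJ)/def2-SVP in the gas phase wherever nothing else is named, with each barrier counted from the complex of the two partners. For the bonds, charges are IAO charges and bond orders are Wiberg bond orders in the IAO basis.

The two distances to watch are C2-C9 and S1-N8. At 1% of the stretch of the path in which the bonds change the electronic energy at B3LYP-D3(BJ)/def2-SVP in the gas phase is 9.0 kcal/mol above the complex of the two partners, with C2-C9 at 2.60 Å (bond order 0.05), S1-N8 at 2.83 Å (0.05).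

Where does the transition state lie? The transition state lies at 38% of the stretch of the path in which the bonds change. How high is the barrier? The calculation gives a barrier in electronic energy above the complex of the two partners at B3LYP-D3(BJ)/def2-SVP in the gas phase that comes to 16.1 kcal/mol. Beside it stands a barrier in electronic energy above the complex of the two partners at ωB97M-V/def2-TZVP//B3LYP-D3(BJ)/def2-SVP in the gas phase that comes to 19.1 kcal/mol.

How far have the bond changes come at the transition state? Judged by how far the bond changes have come at the transition state, 32% on average (under 40% early, over 60% late), the transition state is early; the per cent of the stretch says where it lies on the way, which is another measure. The path has a single stage.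

Beyond the transition state, the same atoms C2, C9, S1 and N8 come up again. At 51% of the stretch of the path in which the bonds change the electronic energy at B3LYP-D3(BJ)/def2-SVP in the gas phase is 13.7 kcal/mol above the complex of the two partners, with C2-C9 at 1.98 Å (bond order 0.55), S1-N8 at 2.45 Å (0.46).

The point at 51% of that stretch is not the path's end: its energy stands 39.6 kcal/mol above the minimum at the product end of the path. For the whole step the calculation finds a reaction energy in electronic energy between the minima at the two ends of the path at B3LYP-D3(BJ)/def2-SVP in the gas phase that comes to -25.9 kcal/mol. This step's reaction energy is better taken from ωB97M-V/def2-TZVP, which on the same geometries gives -38.1 kcal/mol.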